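Groups first, straight off the drawing: `C/[C:2](=[N:9]\c1ccco1)[O:1][c:4]1ccccc1>>C[C:2]([N:9](c1ccco1)[c:4]1ccccc1)=[O:1]`. In the reactant, C2 carries a methyl group, is double-bonded to N9 and single-bonded to O1. N9 bears a furyl ring, attached through the ring carbon next to the furan oxygen. O1 bears a phenyl ring, and C4 is the phenyl carbon joined to it. The furan is a five-membered ring with one oxygen in it, the phenyl a six-membered ring of carbon alone, and neither carries a further substituent. So O1 and N9, the two atoms that matter here, both hang on C2, with the methyl group as the third neighbour of that carbon. One molecule goes in and one comes out, an isomer of the reactant. What happens: the phenyl ring shifts from oxygen to nitrogen, C4-O1 breaks and C4-N9 forms. Around C2 the drawn bonds trade places: C2-N9 drops to a single bond and O1-C2 rises to a double bond. The product is a tertiary amide, in which O1 is now a carbonyl oxygen with no aryl group on it, and N9 now bears C4 as a third carbon neighbour.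
For this reaction's class there is a card (the numbers of one class's reactions, counted together), made from 36 reactions that we computed ourselves; as drawn, each is a Chapman rearrangement; these reactions all start from an aryl or pyridin-2-yl N-methylimidate, a phenyl acetimidate with an aryl or furyl group on nitrogen, or phenyl N-(3-methoxyphenyl)formimidate, with a second aromatic ring on the imidoyl carbon, on the ring that shifts or on nitrogen. The level is ωB97M-V/def2-TZVP//B3LYP-D3(BJ)/def2-SVP in the gas phase, the energies are electronic, and a barrier counts from the minimum at the reactant end of the path. 41.0 kcal/mol is the card's median barrier, and 39.4 kcal/mol to 44.5 kcal/mol holds eight of ten of its barriers. On its own members, one left out at a time, the card's estimate errs by 1.8 kcal/mol on the mean and stays within two kcal/mol for 53% of them. The card's estimate for this reaction, made without it, comes to 40.8 kcal/mol. Computed, this reaction's barrier comes to 44.2 kcal/mol. This barrier lies inside the span in which eight of ten of the card's barriers lie. The estimate is 3.4 kcal/mol too low; this miss is larger than the card's mean error, 1.8 kcal/mol. At the saddle point, C4-N9: between 1.81 Å and 1.89 Å in eight of ten of the card's reactions, 1.83 Å by the card's estimate, 1.90 Å in the calculation; C4-O1: between 1.69 Å and 1.79 Å in eight of ten of the card's reactions, 1.70 Å by the card's estimate, 1.80 Å in the calculation.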